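The drawing of the step sets out which groups sit on and next to the reacting atoms: `C/[N:5]=[CH:2]/[O:3][C:1](=O)c1cccc(F)c1>>C[N:5]([CH:2]=[O:3])[C:1](=O)c1cccc(F)c1`. As drawn, from left to right, this step is a Mumm rearrangement. In the reactant, N5 carries a methyl group and is joined to C2 by a double bond. C2 bears one hydrogen and is joined to O3 by a single bond. O3 is bound in turn to C1, the carbonyl carbon of an acyl group; C1 also holds a benzene ring, and that ring has a fluorine meta to C1. The four atoms N5, C2, O3 and C1 thus form a chain in that order, all within one molecule. Across the step, the new bond N5-C1 forms and O3-C1 breaks. C2-N5 drops to a single bond, and C2-O3 rises to a double bond. The product is an imide: N5 now bears the acyl group through C1, C1 has N5 in place of O3, and C2, with its hydrogen and O3, is a formyl group on N5. The two barriers are taken from the reactant at its lowest located minimum; one level serves throughout, B3LYP-D3(BJ)/def2-SVP in the gas phase, for geometries and harmonic frequencies too; in this class one molecule passes through the saddle point. At absolute zero the vibrations still hold energy, the zero-point energy; its change up to the saddle point corrects the electronic barrier. A barrier of 21.7 kcal/mol with zero-point energy stands beside this step's electronic barrier of 22.6 kcal/mol: the correction is -0.9 kcal/mol. With 155 of the class's steps counted the median correction is -0.8 kcal/mol; four in five range from -1.1 kcal/mol to -0.6 kcal/mol; the step told here lies inside that range. Expect a further step's barrier with zero-point energy to be its electronic barrier less 0.8 kcal/mol, with a margin of 0.3 kcal/mol, as in at least four of five counted steps of the class. Here: 22.6 kcal/mol less 0.8 kcal/mol leaves 21.8 kcal/mol, against 21.7 kcal/mol computed: 0.1 kcal/mol apart, inside the margin.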